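I have this reaction, `Cc1ccc(/[CH:5]=[CH:8]/[CH:2]=[CH:6]\[CH:7]=[CH2:3])cc1>>Cc1ccc([C@H:5]2[CH2:3][CH:7]=[CH:6][CH:2]=[CH:8]2)cc1`: which bonds change, what does its barrier come to in two kinds of calculation, and what should I allow for on a next step of this kind?

The one bond to make is C3-C5, between the two ends of the chain, and the five bonds along the chain between those ends stay in place and change their order. As drawn, from left to right, this step is a 6 pi electrocyclic ring closure.

Take the reactant, `[CH2:3]=[CH:7]/[CH:6]=[CH:2]\[CH:8]=[CH:5]\c1ccc(C)cc1`, from one end to the other. It is an open chain of six carbons with three double bonds, C8-C5, C6-C2 and C3-C7, linked by the single bonds C2-C8 and C7-C6. C8-C5 is drawn trans, with the aryl group and C2 on opposite sides. The central double bond, C6-C2, is drawn cis, with C8 and C7 on the same side. C3 is a methylene end with two hydrogens and no substituent. C5 carries one hydrogen and the aryl group, a benzene ring with a methyl group para to the chain. C7, C6, C2 and C8 carry one hydrogen each.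

Now the changes along the chain. C3-C7 drops to a single bond, C6-C2 drops to a single bond, and C8-C5 drops to a single bond. C7-C6 rises to a double bond, and C2-C8 rises to a double bond.

The product, `Cc1ccc([C@@H:5]2[CH:8]=[CH:2][CH:6]=[CH:7][CH2:3]2)cc1`, has a new ring of six carbons, closed by the new bond C3-C5. C3 is now a ring methylene, and C5 bears one hydrogen, the aryl group, C3 and C8, which makes it a stereocentre, drawn with one configuration.

Barriers from the reactant at its lowest located minimum, in electronic energy, in the gas phase, on geometries optimised at B3LYP-D3(BJ)/def2-SVP. 28.3 kcal/mol at B3LYP-D3(BJ)/def2-SVP, 29.4 kcal/mol at ωB97M-V/def2-TZVP: this step's barrier moves by +1.1 kcal/mol between the two. For that change the class's median is +1.8 kcal/mol over 171 steps computed alike; eight of ten lie between +1.0 kcal/mol and +3.1 kcal/mol; this step lies inside that span. Add the class's median to a barrier at B3LYP-D3(BJ)/def2-SVP: in eight of ten or more of these steps the sum lay within 1.3 kcal/mol of the barrier at ωB97M-V/def2-TZVP; on a next step of the class allow for as much. Tried on this step: 30.1 kcal/mol expected, 29.4 kcal/mol found at ωB97M-V/def2-TZVP: off by 0.7 kcal/mol, inside the allowance.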